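Which bonds change in the step `CN(C)[C@@H:4]1C[CH:2]=[CH:8][CH:1]=[CH:5]1>>CN(C)[C:4]1=[CH:5][CH:1]=[CH:8][CH2:2]C1`, and how high is its barrier?

The dimethylamino group sits on C4 through its nitrogen, and C4 also bears H4 and is drawn with a defined configuration. The ring neighbours of C4 are C5, which bears one hydrogen, and an unlabelled methylene carbon. That methylene carbon is also bonded to C2, which bears one hydrogen and stands in a double bond to C8. The step drawn here, read from left to right, is a [1,5]-sigmatropic hydrogen shift.

The reactant is a cyclohexadiene, a ring of six carbons with one dimethylamino substituent. Read round the ring, the atoms are C4, C5, C1, C8, C2 and the methylene carbon. The double bonds are C5-C1 and C8-C2, linked through the single bond C1-C8. H4 travels along the chain of five carbons from C4 to C2, the two ends of that chain. The H4-C4 bond breaks and the H4-C2 bond forms in the same step. C4-C5 rises to a double bond, and C1-C8 rises to a double bond. C5-C1 drops to a single bond, and C8-C2 drops to a single bond. The methylene carbon keeps its two hydrogens and its bonds to C4 and C2, and the nitrogen keeps its two methyl groups and its bond to C4. The product has a new conjugated diene, with C4-C5 and C1-C8 as its double bonds and the dimethylamino group on its end atom C4, and a new methylene group at C2 that holds H4. C4 bears no hydrogen and no defined configuration.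

On geometries from B3LYP-D3(BJ)/def2-SVP throughout: electronic energies in the gas phase, with barriers from the reactant at its lowest located minimum. This step's barrier is 40.5 kcal/mol at M06-2X/def2-TZVP and 40.3 kcal/mol at ωB97M-V/def2-TZVP: it moves by -0.2 kcal/mol. For that change the class's median is +0.2 kcal/mol over 502 steps computed alike; eight of ten lie between -0.4 kcal/mol and +1.0 kcal/mol; this step lies inside that span. A small median move, +0.2 kcal/mol: on a next step of this class computed alike allow for 0.8 kcal/mol around the barrier at M06-2X/def2-TZVP with the median added: so near the sum came to the barrier at ωB97M-V/def2-TZVP in eight of ten or more of these steps. Held against this step: the sum, 40.7 kcal/mol, lies 0.4 kcal/mol from the barrier at ωB97M-V/def2-TZVP, 40.3 kcal/mol: inside the allowance.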